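`OC[C@@H]1C[O:7][CH2:1][CH2:6]1`

The reacting carbons C1 and C6 are neighbours in a saturated ring: C1 bears the ring oxygen O7 and two hydrogens, one of them H1, while C6 is a methylene bonded to the ring carbon that carries a hydroxymethyl group. The reaction as drawn is `OC[C@@H]1C[O:7][CH2:1][CH2:6]1>>OC[C@H](C[O+:7]=[CH-:1])[CH3:6]`. Its class: steps of two public data sets, computed anew, in which bonds between the same elements form, break and change their order in the same pattern.

The reactant `OC[C@H]1[CH2:6][CH2:1][O:7]C1` is a tetrahydrofuran with one substituent. Its ring consists of O7, C1, C6, the branch carbon and one further methylene, which closes back to O7. The hydroxymethyl group stands on the branch carbon, so it is attached next to C6 and two ring positions away from C1. Neither C1 nor C6 carries any substituent besides hydrogen, and the reactant has no formal charges. The branch carbon is a stereocentre on both sides of the reaction, and none of its bonds changes. One molecule rearranges here, and reactant and product are isomers. Hydrogen H1 passes from C1 to C6: the C1-H1 bond breaks and the C6-H1 bond forms. In the same step the C6-C1 bond breaks, so the ring opens, and the C1-O7 bond rises to a double bond. At the saddle point C1, C6 and H1 form a three-membered ring, and the C1-O7 bond lies outside it. The product `[CH-:1]=[O+:7]C[C@H]([CH3:6])CO` is open-chain: C6 is now a methyl group on the branch carbon, O7 bears a formal positive charge, and C1, at the end of the chain, bears a formal negative charge and one hydrogen.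

Counted from the minimum at the reactant end of the path: electronic energies, gas phase, geometries from B3LYP-D3(BJ)/def2-SVP throughout. The barrier of this step: 83.1 kcal/mol at B3LYP/def2-SVP; 82.7 kcal/mol at B3LYP-D3(BJ)/def2-SVP; the move, -0.4 kcal/mol. Of its class 223 steps are computed alike: for them that move has a median of -0.3 kcal/mol, and eight of ten lie between -0.6 kcal/mol and +0.2 kcal/mol: this step lies inside that span. The class's median move, -0.3 kcal/mol, is small: what counts on a next step of this class computed alike is the allowance: the barrier at B3LYP/def2-SVP with the median added came within 0.5 kcal/mol of the barrier at B3LYP-D3(BJ)/def2-SVP in eight of ten or more of these steps. On this step itself 83.1 kcal/mol with the median added gives 82.8 kcal/mol, 0.1 kcal/mol from the 82.7 kcal/mol at B3LYP-D3(BJ)/def2-SVP: within that allowance; without the median added the miss is 0.4 kcal/mol; this step is one of the 223 steps counted.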